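Bonds to make and break, by label, in `C[C:5]([C:1]#N)=[C:9](N)[NH2:7]>>C[C:5]#[C:9]N.N#[C:1][NH2:7]`: N7-C1 forms, C5-C1 and C9-N7 break. The steps classed with this one are steps that start from one molecule, taken from a public data set and computed anew; they share one pattern of bonds with it: a carbon-nitrogen bond forms, a carbon-carbon bond breaks, a carbon-nitrogen bond breaks and a carbon-carbon double bond becomes a triple bond. In the steps of one class the same bonds change and the same ones share an atom; the members have at most 10 non-hydrogen atoms. Now the drawing itself, for my own later reference. The reactant, `C[C:5]([C:1]#N)=[C:9](N)[NH2:7]`, is an open-chain alkene with seven non-hydrogen atoms, and its double bond runs between C5 and C9. C5 carries a methyl group and a cyano group, and C1 is the carbon of that cyano group. C9 carries two amino groups, and N7 is the nitrogen of one of them. Note the layout: N7 and C1 start out on neighbouring carbons, one on each end of the double bond. At the saddle point N7, C1, C5 and C9 make a ring of four atoms. One molecule gives two, all three neutral as drawn. The first product is `C[C:5]#[C:9]N`, where C9-C5 is the new triple bond, C5 bears the methyl group and C9 bears the second amino group. The other is cyanamide, `N#[C:1][NH2:7]`, where C1 now bears N7 as its amino group.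

Both barriers are electronic energies in the gas phase, counted from the minimum at the reactant end of the path, on geometries from B3LYP-D3(BJ)/def2-SVP. 99.6 kcal/mol at M06-2X/def2-TZVP, 97.6 kcal/mol at ωB97M-V/def2-TZVP: this step's barrier moves by -2.0 kcal/mol between the two. Of its class 56 steps are computed alike: for them that move has a median of -1.4 kcal/mol, and eight of ten lie between -2.4 kcal/mol and -0.4 kcal/mol: this step lies inside that span. What to allow for on a next step of this class computed alike: 1.0 kcal/mol around the barrier at M06-2X/def2-TZVP with the class's median added, as in eight of ten or more of these steps. With nothing added this step's barriers at M06-2X/def2-TZVP and at ωB97M-V/def2-TZVP lie 2.0 kcal/mol apart; with the median added the sum reads 98.2 kcal/mol and misses by 0.6 kcal/mol: within the allowance. This step belongs to the 56 steps counted.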